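`[CH2:2]=[N+:4]=[N-:5].C[Si](C)(C)C[C:1]#[CH:6]>>C[Si](C)(C)C[C:1]1=[CH:6][CH2:2][N:4]=[N:5]1`

`[CH2:2]=[N+:4]=[N-:5].O=[N+]([O-])c1ccc([C:1]#[CH:6])cc1>>O=[N+]([O-])c1ccc([C:1]2=[CH:6][CH2:2][N:4]=[N:5]2)cc1`

As drawn, from left to right, either reaction is a 1,3-dipolar cycloaddition of a diazo compound to an alkyne.

One change separates the two structures: the (trimethylsilyl)methyl member carries a (trimethylsilyl)methyl group on its alkyne, and the 4-nitrophenyl member carries a 4-nitrophenyl group there. The other partner is diazomethane in both: C2 is its methylene carbon, N4 the central nitrogen, N5 the terminal nitrogen. Both alkynes are terminal, with a hydrogen on C6 and the changed group on C1. Two bonds form in both reactions: C2-C6 and N5-C1. No bond breaks outright in the drawing. C2-N4 drops to a single bond, and C6-C1 is triple in the alkyne and double in the product. The changed group therefore stands directly on an atom that takes a new bond, C1, one end of N5-C1. In the (trimethylsilyl)methyl member, a methylene links C1 to a silicon bearing three methyl groups. In the 4-nitrophenyl member, C1 is bonded straight to a benzene ring, and the nitro group stands para to that bond. Each product is a five-membered ring closed through C1, C6, C2, N4 and N5, with C2 as a ring methylene and the group still on C1.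

Which barrier is the lower is said only for gaps over 1.0 kcal/mol; both kinds of energy are asked on one set of geometries, optimised at B3LYP-D3(BJ)/def2-SVP, with the harmonic frequencies from there; the zero of both barriers is the separated molecules; the level and the medium stay the same throughout: B3LYP-D3(BJ)/def2-SVP, in the gas phase; a zero-point-corrected energy holds the electronic energy and the zero-point energy of the harmonic vibrations.

In electronic energy, the (trimethylsilyl)methyl member has a barrier of 13.5 kcal/mol and the 4-nitrophenyl member one of 10.3 kcal/mol, a gap of 3.2 kcal/mol with the 4-nitrophenyl member as the lower.

In the zero-point-corrected energy one finds a barrier of 15.1 kcal/mol for the (trimethylsilyl)methyl member and of 11.6 kcal/mol for the 4-nitrophenyl member; the gap is 3.5 kcal/mol, and the lower barrier is the 4-nitrophenyl member's.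

With the change of the kind of energy the (trimethylsilyl)methyl member's barrier moves by +1.6 kcal/mol and the 4-nitrophenyl member's by +1.3 kcal/mol; taken as the 4-nitrophenyl member's barrier less the (trimethylsilyl)methyl member's, the gap is -3.2 kcal/mol in electronic energy and -3.5 kcal/mol in the zero-point-corrected energy, a move of 0.3 kcal/mol.

Taking the counted pairs of the class together, 327 pairs of 313 reactions, 1.1 kcal/mol is the median size of a barrier's move and 0.2 kcal/mol that of a gap's; eight of ten gaps move by 0.3 kcal/mol or less; counted over the 226 pairs whose gap is called in electronic energy: the same order in the zero-point-corrected energy in 219, the other order in none, too close to call in 7; this pair is one of those counted.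

If a further pair of this class is in question, the estimate of the gap in the zero-point-corrected energy is the gap in electronic energy, to within 0.3 kcal/mol in eight cases of ten; against a gap's 0.2 kcal/mol, a barrier's own median move is 1.1 kcal/mol: twice as much or more; these numbers are on the change of the kind of energy alone, not on how true the harmonic treatment is.

This pair's own move of the gap, 0.3 kcal/mol, lies within the 0.3 kcal/mol of eight in ten; the pair's order holds: the 4-nitrophenyl member has the lower barrier in electronic energy and in the zero-point-corrected energy.

How often such an estimate holds was counted on some computed cases of the class; for further cases it may hold less often.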